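`Fc1cccc([C:2]([C:1]2=[C:4]([CH3:5])CCC2)=[O:8])c1>>Fc1cccc(/[C:2](=[C:1]2\CCC[C:4]2=[CH2:5])[OH:8])c1`

`C1C[C:4]([CH3:5])=[C:1]([C:2](C2OCCO2)=[O:8])C1>>C1C[C:4](=[CH2:5])/[C:1](=[C:2](/C2OCCO2)[OH:8])C1`

The two reactions drawn here belong to one class: read from left to right, each is a [1,5] sigmatropic shift of hydrogen from a methyl group, cis to the carbonyl group, to the oxygen of an enone or enal, giving a dienol.

Swap one group on the ketone carbon C2 and the 3-fluorophenyl member becomes the 1,3-dioxolan-2-yl member. In the 3-fluorophenyl member, C2 carries a benzene ring with a fluorine meta to the point of attachment. In the 1,3-dioxolan-2-yl member, C2 carries a saturated five-membered ring with two oxygens, joined through the carbon between those oxygens. The rest of the starting material is shared: a cyclopentene with its double bond between C1 and C4, the ketone on C1 and a methyl group, C5, on C4.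

The reaction is a hydrogen move. H5 leaves the methyl carbon and ends up on the carbonyl oxygen, travelling from C5 to O8 across C4, C1 and C2. In both reactions, H5-O8 forms and H5-C5 breaks. The double bonds shift in the same step: C5-C4 rises to a double bond, C1-C2 rises to a double bond, C4-C1 drops to a single bond and C2-O8 drops to a single bond.

The changed group sits directly on C2. That carbon gains no new neighbour and loses none, but its bonds to C1 and O8 both change, and O8 is the atom that receives H5.

Each product keeps the five-membered carbon ring, now with a methylene at C4. C2 stands outside the ring, double-bonded to C1, and holds the new hydroxyl group and the changed group.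

The kind of energy and the medium stay the same throughout: electronic energy, in the gas phase; either member's barrier starts from the reactant at its lowest located minimum; each structure is the one optimised at B3LYP-D3(BJ)/def2-SVP, whatever the level of its energy; no lower barrier is named where the two lie within 1.0 kcal/mol.

The barriers at B3LYP-D3(BJ)/def2-SVP are 28.1 kcal/mol for the 3-fluorophenyl member and 29.5 kcal/mol for the 1,3-dioxolan-2-yl member: the two lie 1.4 kcal/mol apart, and the 3-fluorophenyl member has the lower barrier.

At ωB97M-V/def2-TZVP the barrier is 31.8 kcal/mol for the 3-fluorophenyl member and 32.4 kcal/mol for the 1,3-dioxolan-2-yl member; the gap, 0.6 kcal/mol, is too close to call.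

The change from B3LYP-D3(BJ)/def2-SVP to ωB97M-V/def2-TZVP moves the 3-fluorophenyl member's barrier by +3.7 kcal/mol and the 1,3-dioxolan-2-yl member's by +2.9 kcal/mol; the 1,3-dioxolan-2-yl member's barrier less the 3-fluorophenyl member's makes a gap of +1.4 kcal/mol before the change and of +0.6 kcal/mol after, a move of 0.8 kcal/mol.

Taking the counted pairs of the class together, 148 pairs of 120 reactions, a single barrier moves by a median of 3.1 kcal/mol, the gap of a pair by a median of 0.3 kcal/mol, signs left aside; eight of ten gaps stay within 0.7 kcal/mol; where the gap is called at B3LYP-D3(BJ)/def2-SVP, in 54 pairs, the order holds at ωB97M-V/def2-TZVP in 39, turns in none and is too close to call in 15; this pair is one of those counted.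

Should a further pair of this class come up, the gap at B3LYP-D3(BJ)/def2-SVP carries over to ωB97M-V/def2-TZVP as it is, within 0.7 kcal/mol in eight cases of ten; against a gap's 0.3 kcal/mol, a barrier's own median move is 3.1 kcal/mol: twice as much or more; none of these numbers says how accurate either level is.

This pair's gap moves by 0.8 kcal/mol, beyond the allowance of 0.7 kcal/mol; the 3-fluorophenyl member has the lower barrier at B3LYP-D3(BJ)/def2-SVP; at ωB97M-V/def2-TZVP the two are too close to call.

How often such an estimate holds was counted on some computed cases of the class; for further cases it may hold less often.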